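`COC(=O)[C:4](=[CH2:7])/[CH:1]=[CH:8]/COC/[CH:3]=[CH:5]/Cl`

C7-C5 and C8-C3 are the two bonds to make here, and none has to break outright: `COC(=O)[C:4](=[CH2:7])/[CH:1]=[CH:8]/COC/[CH:3]=[CH:5]/Cl>>COC(=O)[C:4]1=[CH:1][C@H:8]2COC[C@H:3]2[C@H:5](Cl)[CH2:7]1`. As drawn, from left to right, this step is an intramolecular Diels-Alder reaction.

Notes on what is drawn. The reactant is a single open chain, so the diene and the alkene sit in one molecule. The diene runs C7, C4, C1, C8: C7 is a terminal methylene double-bonded to C4, C4 is singly bonded to C1, and C1 is double-bonded to C8. C4 carries the methyl ester group through its carbonyl carbon. C1 bears one hydrogen, and C8 bears one hydrogen and the tether. The C1-C8 double bond is drawn trans, with C4 and the tether on opposite sides.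

The tether is a methylene, an ether oxygen and a second methylene, and it ends at C3. The alkene is C3 double-bonded to C5: C3 bears one hydrogen and the tether, C5 one hydrogen and a chlorine. This double bond is drawn trans as well, with the tether and the chlorine on opposite sides.

Now the changes. C7 bonds to C5 and C8 bonds to C3. C7-C4 drops to a single bond, C1-C8 drops to a single bond and C5-C3 drops to a single bond, while C4-C1 rises to a double bond.

The product is bicyclic: a new six-membered carbon ring, with its one double bond at C4-C1, is fused along the new C8-C3 bond to a five-membered ring that holds the ether oxygen. The ester group stands on C4 and the chlorine on C5, and C8, C3 and C5 are now stereocentres, each bearing one hydrogen.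

Geometries from B3LYP-D3(BJ)/def2-SVP; on them electronic energies in the gas phase, barriers from the reactant at its lowest located minimum. From B3LYP-D3(BJ)/def2-SVP to B3LYP-D3(BJ)/def2-TZVP this step's barrier goes from 19.8 kcal/mol to 21.4 kcal/mol: by +1.6 kcal/mol. Eight of ten of the 329 steps of its class computed alike show a move between +1.6 kcal/mol and +4.2 kcal/mol, with a median of +2.9 kcal/mol: this step lies at the lower edge of that span. What to allow for on a next step of this class computed alike: 1.3 kcal/mol around the barrier at B3LYP-D3(BJ)/def2-SVP with the class's median added, as in eight of ten or more of these steps. Tried on this step: 22.7 kcal/mol expected, 21.4 kcal/mol found at B3LYP-D3(BJ)/def2-TZVP: off by 1.3 kcal/mol, inside the allowance.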